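`Br[C:9]([CH:3]=[CH2:2])=[CH2:4].CC(C)[CH:5]=[O:7]>>CC(C)[C@@H:5]1[CH2:2][CH:3]=[C:9](Br)[CH2:4][O:7]1`

`Br[C:9]([CH:3]=[CH2:2])=[CH2:4].C1CC1[CH:5]=[O:7]>>Br[C:9]1=[CH:3][CH2:2][C@H:5](C2CC2)[O:7][CH2:4]1`

The two reactions shown share their class: either one, taken from left to right as drawn, is a hetero-Diels-Alder reaction of a diene with a heterodienophile.

Same in both: the diene on the left-hand side, a four-carbon chain C2, C3, C9, C4 with double bonds C2-C3 and C9-C4 and a bromine on C9. Beside it stands an aldehyde with its carbon-oxygen double bond C5-O7. The right-hand side is one molecule in each case, a six-membered ring running C5, C2, C3, C9, C4, O7 and back to C5, with one oxygen in the ring. The right-hand side has two bonds that the left-hand side has not: C2-C5 and C4-O7. C2-C3, C9-C4 and C5-O7 each drop to a single bond, and C3-C9 rises to a double bond. Nothing between two atoms is gone outright; what is gone is the double bond in those three places. The one group that differs is the substituent on C5: an isopropyl group in the isopropyl member, a cyclopropyl group in the cyclopropyl member. On the left-hand side it sits on the carbonyl carbon, directly on an atom whose bonds change. On the right-hand side it sits on that same atom, C5, now a ring carbon bonded to both C2 and O7.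

The reaction energies compared come from the single level B3LYP-D3(BJ)/def2-SVP, for the gas phase; either member's reaction energy is a difference between the separate, relaxed molecules of the two sides: right-hand side less left-hand side; lower means more negative or less positive, and a lower member is named only where the two differ by more than 1.0 kcal/mol; reactants and products keep the structures optimised at B3LYP-D3(BJ)/def2-SVP, where their harmonic frequencies are computed as well; free energy is meant at 298.15 K, with each molecule as an ideal gas at 1 atm; two molecules end as one in both reactions: translation and rotation are given up for vibration, a loss of entropy that the free energy counts and the electronic energy does not.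

For the reaction energy in electronic energy the calculation returns -27.4 kcal/mol for the isopropyl member and -24.2 kcal/mol for the cyclopropyl member, so that the isopropyl member lies 3.2 kcal/mol lower.

The isopropyl member's reaction energy in free energy amounts to -8.1 kcal/mol, the cyclopropyl member's to -5.6 kcal/mol; the two differ by 2.5 kcal/mol, with the isopropyl member the lower.

Run the cyclopropyl member's reaction forwards and the isopropyl member's backwards, on paper: the energy of that exchange is the cyclopropyl member's reaction energy less the isopropyl member's.

The shifts from electronic energy to free energy are +19.3 kcal/mol (the isopropyl member) and +18.6 kcal/mol (the cyclopropyl member): the difference goes from +3.2 kcal/mol to +2.5 kcal/mol, a change of 0.7 kcal/mol.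

In this class, where 479 pairs of 470 reactions are counted, signs aside, the median is 18.9 kcal/mol for a reaction energy's shift and 0.3 kcal/mol for a difference's change, and 0.7 kcal/mol bounds the change in eight pairs out of ten; ranking is possible in electronic energy for 337 pairs: in free energy the ranking comes out the same in 317, opposite in none, too close to call in 20; that count includes this pair.

For a pair of the class that was not counted, take the difference as it stands in electronic energy and use that value in free energy: eight pairs out of ten stay within 0.7 kcal/mol; in 317 of the 337 ranked pairs the lower member stays the same; the 0.3 kcal/mol of a difference compares with 18.9 kcal/mol for a reaction energy on its own: at least double; agreement between the two settings is counted; the accuracy of the harmonic treatment is a separate matter.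

For this pair the rule is off by 0.7 kcal/mol, a miss within the 0.7 kcal/mol that covers eight pairs in ten; in electronic energy as in free energy, the lower reaction energy belongs to the isopropyl member.

How often such an estimate holds was counted on some computed cases of the class; for further cases it may hold less often.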